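`C[Si](C)(C)[CH2:5][C:8](=O)[N:4]=[N+:7]=[N-:2]`

Notes for later, groups first. C5 is a methylene carbon carrying a trimethylsilyl group and bonded to the carbonyl carbon C8, and C8 also carries N4, the start of the azide chain N4, N7, N2. The step as drawn: `C[Si](C)(C)[CH2:5][C:8](=O)[N:4]=[N+:7]=[N-:2]>>C[Si](C)(C)[CH2:5][N:4]=[C:8]=O.[N:7]#[N:2]`. The step drawn here, read from left to right, is a Curtius rearrangement. On the left stands one molecule, the acyl azide `C[Si](C)(C)[CH2:5][C:8](=O)[N:4]=[N+:7]=[N-:2]`, with a formal plus charge on N7 and a formal minus charge on N2. On the right stand two molecules, the isocyanate `C[Si](C)(C)[CH2:5][N:4]=[C:8]=O` and dinitrogen `[N:7]#[N:2]`. In the isocyanate, N4 is bonded to C5 and doubly to C8, and C8 is doubly bonded to its oxygen. Dinitrogen is N7 and N2 alone, and N7-N2, drawn double in the azide, is drawn triple there. C5 passes from C8 to N4 with its trimethylsilyl group: C5-N4 forms and C5-C8 breaks. N4-N7 breaks as well, and this cuts N7 and N2 off from the rest of the chain. C8-N4 rises to a double bond. Neither product carries a formal charge as drawn. One set of geometries, optimised at B3LYP-D3(BJ)/def2-SVP, serves both levels; each reaction energy is taken between the separate, relaxed molecules of the two sides; the energies are electronic, in the gas phase. From B3LYP-D3(BJ)/def2-SVP to B3LYP-D3(BJ)/def2-TZVP this step's reaction energy goes from -38.2 kcal/mol to -42.6 kcal/mol: a shift of -4.4 kcal/mol. For this class (224 counted steps), shifts run from -5.4 kcal/mol to -4.5 kcal/mol in eight cases of ten, with a median of -4.8 kcal/mol; this step is among those counted and lies over that span. Given a further step of the class, its reaction energy at B3LYP-D3(BJ)/def2-SVP less 4.8 kcal/mol stands for the one at B3LYP-D3(BJ)/def2-TZVP; 0.6 kcal/mol is the margin, that span's farthest reach from its median; what the margin covers is the shift's spread among the counted steps, not the error of either level. On this step: -38.2 kcal/mol less 4.8 kcal/mol gives -43.0 kcal/mol; at B3LYP-D3(BJ)/def2-TZVP the calculation gives -42.6 kcal/mol; the two values lie 0.4 kcal/mol apart, inside the margin; since the margin is the span's longer side, a step beyond the end nearer the median can still lie inside it.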